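The bonds at stake in `FC(F)[CH2:9][OH:8].C[C:4](C)=[N:5]c1ccc(Cl)cc1>>FC(F)[CH:9]=[O:8].C[CH:4](C)[NH:5]c1ccc(Cl)cc1` are H9-C4 and H8-N5, which form, and H9-C9 and O8-H8, which break. H9 leaves C9 for C4, and H8 leaves O8 for N5. C9 carries the difluoromethyl group, C4 carries two methyl groups, and N5 carries the chlorinated benzene ring. As the drawn structures show, C9-O8 rises to a double bond and C4-N5 drops to a single bond. The step drawn here, read from left to right, is an uncatalysed transfer of two hydrogens from an alcohol to an imine.

How high does the saddle point of this step lie? From which starting point is that height counted, and what happens to the number when the same geometries are taken to other levels?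

Here the level is ωB97M-V/def2-TZVP//B3LYP-D3(BJ)/def2-SVP in the gas phase, energies are told in electronic energy and a barrier is measured from the separated molecules, save where something else is named. For the alcohol and the imine, the calculation arrives at a barrier of 28.6 kcal/mol at ωB97M-V/def2-TZVP//B3LYP-D3(BJ)/def2-SVP in the gas phase, in electronic energy, above the separated molecules. Those separated molecules are one possible zero. The two partners also form a complex, and that minimum at the reactant end of the path is a starting point of its own. Counted from there, the same saddle point stands at a barrier of 38.3 kcal/mol at ωB97M-V/def2-TZVP//B3LYP-D3(BJ)/def2-SVP in the gas phase, in electronic energy, above the complex of the two partners. The gap between the two zeros can be stated on the level of the geometries. Counted from the complex of the two partners the barrier in electronic energy at B3LYP-D3(BJ)/def2-SVP in the gas phase is 14.9 kcal/mol higher than counted from the separated molecules. The depth of the complex is no sharp number here: in a double-zeta basis close partners borrow each other's basis functions, and that lowers both the complex and the transition state by a few kcal/mol against the separated molecules.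

The method is the next thing to vary. The saddle point and the minima stay as they are, and only the energy is evaluated anew. The barrier in electronic energy above the separated molecules in the gas phase, always with the saddle point and the minima on both sides as optimised at B3LYP-D3(BJ)/def2-SVP, comes to 16.2 kcal/mol at B3LYP-D3(BJ)/def2-SVP, 26.6 kcal/mol at B3LYP/6-31G(d), 25.1 kcal/mol at M06-2X/6-31G(d), 29.7 kcal/mol at M06-2X/def2-TZVP and 28.6 kcal/mol at ωB97M-V/def2-TZVP. Each of these levels can also be read against the one that produced the geometries. Set against B3LYP-D3(BJ)/def2-SVP, B3LYP/6-31G(d)//B3LYP-D3(BJ)/def2-SVP raises the barrier, counted from the separated molecules, by 10.4 kcal/mol; both barriers are in electronic energy in the gas phase. For the second functional on that same basis set, set against B3LYP-D3(BJ)/def2-SVP, M06-2X/6-31G(d)//B3LYP-D3(BJ)/def2-SVP raises the barrier, counted from the separated molecules, by 8.9 kcal/mol; both barriers are in electronic energy in the gas phase. With that functional on its other basis set, set against B3LYP-D3(BJ)/def2-SVP, M06-2X/def2-TZVP//B3LYP-D3(BJ)/def2-SVP raises the barrier, counted from the separated molecules, by 13.5 kcal/mol; both barriers are in electronic energy in the gas phase.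

What remains is where the step leads. The far end of the path holds `O=CC(F)F` and `CC(C)Nc1ccc(Cl)cc1`. The path shows a 13.6 kcal/mol reaction energy at B3LYP-D3(BJ)/def2-SVP in the gas phase, in electronic energy, between the minima at the two ends of the path. The step has a 13.4 kcal/mol reaction energy at ωB97M-V/def2-TZVP//B3LYP-D3(BJ)/def2-SVP in the gas phase, in electronic energy, between the minima at the two ends of the path.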